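Let us start with what is drawn. The diene is `Cl[c:5]1[cH:1][cH:6][cH:7]o1`, a five-membered ring with oxygen between C5 and C7. C5 carries the chlorine, C7 carries only hydrogen. The partner is `C/[CH:9]=[CH:2]\C#N`, an alkene with a methyl group on C9 and a cyano group on C2, the two on the same side of the double bond. In the product `C[C@@H:9]1[C@H:2](C#N)[C@H:7]2[CH:6]=[CH:1][C@:5]1(Cl)O2` C5-C9 forms and C7-C2 forms, so the methyl-bearing carbon ends up next to the chlorine-bearing bridgehead. C1-C6 rises to a double bond, while C9-C2, C5-C1 and C6-C7 drop to single bonds, and the oxygen stays as a one-atom bridge. At the transition state the reacting atoms form a ring of six atoms, and we are on the exo path.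

What would one say about the height before seeing any number? The forecaster reasoned that the cyano group makes the alkene reasonably reactive. It thought that the methyl group on C9 pushes the other way, so the barrier should rise against that of an alkene with the cyano group alone. The forecaster argued that joining C9 to the chlorine-bearing C5 is the electronically less favourable orientation. The diene ring was also expected to give up stabilisation on the way. For the reaction energy, the forecaster reasoned that two new single bonds replace two pi bonds, but that the cost of the diene ring and of the bicyclic product should eat into the gain.

Now we need a convention: the level is ωB97M-V/def2-TZVP//B3LYP-D3(BJ)/def2-SVP in the gas phase and the energies are given in electronic energy, unless something else is named; a barrier is counted from the separated molecules. With that fixed, we write on the board a barrier in electronic energy above the separated molecules at ωB97M-V/def2-TZVP//B3LYP-D3(BJ)/def2-SVP in the gas phase that comes to 22.4 kcal/mol. On the height, the blind forecast of 24.5 kcal/mol for the barrier in electronic energy above the separated molecules at ωB97M-V/def2-TZVP//B3LYP-D3(BJ)/def2-SVP in the gas phase came out 2.1 kcal/mol too high. The other side of the step shows a -13.8 kcal/mol reaction energy in electronic energy between the separate, relaxed molecules of the two sides at ωB97M-V/def2-TZVP//B3LYP-D3(BJ)/def2-SVP in the gas phase. The blind forecast of -10.0 kcal/mol for the reaction energy in electronic energy between the separate, relaxed molecules of the two sides at ωB97M-V/def2-TZVP//B3LYP-D3(BJ)/def2-SVP in the gas phase came out 3.8 kcal/mol too high.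

From where do we count? The two partners can form a complex, and from that zero the same saddle point has a barrier in electronic energy above the complex of the two partners at ωB97M-V/def2-TZVP//B3LYP-D3(BJ)/def2-SVP in the gas phase that comes to 27.8 kcal/mol.

Next we change the level: keeping the structures of the saddle point and of the minima on both sides as B3LYP-D3(BJ)/def2-SVP gave them, the barrier in electronic energy above the separated molecules in the gas phase is 18.9 kcal/mol at B3LYP-D3(BJ)/def2-SVP, 28.1 kcal/mol at B3LYP/6-31G(d), 18.9 kcal/mol at PBE0-D3(BJ)/def2-TZVP, 22.8 kcal/mol at ωB97X-D/6-311+G(d,p) and 22.4 kcal/mol at ωB97M-V/def2-TZVP. Against the geometry's own level, going from B3LYP-D3(BJ)/def2-SVP to B3LYP/6-31G(d)//B3LYP-D3(BJ)/def2-SVP, in electronic energy in the gas phase, raises the barrier, counted from the separated molecules, by 9.2 kcal/mol. In the same way, going from B3LYP-D3(BJ)/def2-SVP to ωB97X-D/6-311+G(d,p)//B3LYP-D3(BJ)/def2-SVP, in electronic energy in the gas phase, raises the barrier, counted from the separated molecules, by 3.9 kcal/mol. For the third one, going from B3LYP-D3(BJ)/def2-SVP to PBE0-D3(BJ)/def2-TZVP//B3LYP-D3(BJ)/def2-SVP, in electronic energy in the gas phase, moves the barrier, counted from the separated molecules, by 0.0 kcal/mol, which counts as about the same.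

The medium comes at the end. For the polar continuum, going from the gas phase to the SMD (solvation model based on density) continuum model of acetonitrile at B3LYP-D3(BJ)/def2-SVP, in electronic energy, moves the barrier, counted from the separated molecules, by 0.4 kcal/mol, which counts as about the same. For toluene, going from the gas phase to the SMD (solvation model based on density) continuum model of toluene at B3LYP-D3(BJ)/def2-SVP, in electronic energy, moves the barrier, counted from the separated molecules, by 0.4 kcal/mol, which counts as about the same.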